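The question is this: for the step `O=C[C:8]([CH:2]=[CH2:9])=[CH2:5].c1cc(C[CH:3]=[O:4])co1>>O=C[C:8]1=[CH:2][CH2:9][O:4][C@@H:3](Cc2ccoc2)[CH2:5]1`, what barrier and what reaction energy come out at each level of theory?

Two bonds form, C5-C3 and C9-O4. C3-O4 drops to a single bond, as do C5-C8 and C2-C9, and C8-C2 rises to a double bond. In the drawing, no two atoms bonded on the left stand apart on the right. The left-hand molecule carries an aldehyde group on C8, the atom that joins the methylene end C5 to the arm C2-C9. In its partner, C3 and O4 belong to the aldehyde group, and C3 also carries a methylene group joined to a furan ring. C5 bonds to C3 and C9 bonds to O4, so a six-membered ring closes through C8, C2, C9, O4, C3 and C5. The aldehyde group stays on C8, and the furan ring stays as drawn.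

The step drawn here, read from left to right, is a hetero-Diels-Alder reaction of a diene with a heterodienophile.

The saddle point and the minima on both sides were optimised at B3LYP-D3(BJ)/def2-SVP in the gas phase. At the saddle point the reacting atoms form a ring of six atoms, in the exo shape. Every other level is a single point on those geometries. Two questions are open. What does each other level do to the barrier? And what do the barrier and the reaction energy come to at each level?

Unless the sentence names something else, read every energy as electronic energy at B3LYP-D3(BJ)/def2-SVP in the gas phase and every barrier as measured from the separated molecules.

Start with the dispersion term of the geometry's own level. At B3LYP-D3(BJ)/def2-SVP, in electronic energy, the D3(BJ) dispersion term lowers the barrier, counted from the separated molecules, by 8.7 kcal/mol. Now take a second basis set: going from B3LYP-D3(BJ)/def2-SVP to B3LYP-D3(BJ)/def2-TZVP//B3LYP-D3(BJ)/def2-SVP, in electronic energy in the gas phase, raises the barrier, counted from the separated molecules, by 3.1 kcal/mol. The remaining level differs in functional and in basis set, and going from B3LYP-D3(BJ)/def2-SVP to ωB97X-D/def2-TZVP//B3LYP-D3(BJ)/def2-SVP, in electronic energy in the gas phase, raises the barrier, counted from the separated molecules, by 6.2 kcal/mol.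

Now the barriers themselves, in the same order of levels. The saddle point has a barrier that comes to 18.5 kcal/mol above the separated molecules, in electronic energy at B3LYP-D3(BJ)/def2-SVP in the gas phase. The single point with the dispersion term left out carries a barrier that comes to 27.2 kcal/mol above the separated molecules, in electronic energy at B3LYP/def2-SVP//B3LYP-D3(BJ)/def2-SVP in the gas phase. The single point with the second basis set shows a barrier that comes to 21.6 kcal/mol above the separated molecules, in electronic energy at B3LYP-D3(BJ)/def2-TZVP//B3LYP-D3(BJ)/def2-SVP in the gas phase. The single point with the other functional has a barrier that comes to 24.7 kcal/mol above the separated molecules, in electronic energy at ωB97X-D/def2-TZVP//B3LYP-D3(BJ)/def2-SVP in the gas phase.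

The two sides of the reaction remain, taken in that order again. The ring product and the two starting molecules stand apart by a -31.4 kcal/mol reaction energy between the separate, relaxed molecules of the two sides, in electronic energy at B3LYP-D3(BJ)/def2-SVP in the gas phase. With the dispersion term left out, the step has a -24.9 kcal/mol reaction energy between the separate, relaxed molecules of the two sides, in electronic energy at B3LYP/def2-SVP//B3LYP-D3(BJ)/def2-SVP in the gas phase. The second basis set brings a -25.3 kcal/mol reaction energy between the separate, relaxed molecules of the two sides, in electronic energy at B3LYP-D3(BJ)/def2-TZVP//B3LYP-D3(BJ)/def2-SVP in the gas phase. The other functional closes the series with a -31.4 kcal/mol reaction energy between the separate, relaxed molecules of the two sides, in electronic energy at ωB97X-D/def2-TZVP//B3LYP-D3(BJ)/def2-SVP in the gas phase.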